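`C[C:6](C)(C(=O)C(F)(F)F)[C:2](=O)[N:5]=[N+:7]=[N-:1]>>C[C:6](C)(C(=O)C(F)(F)F)[N:5]=[C:2]=O.[N:7]#[N:1]`

`C[C:6](C)(CC#N)[C:2](=O)[N:5]=[N+:7]=[N-:1]>>C[C:6](C)(CC#N)[N:5]=[C:2]=O.[N:7]#[N:1]`

One class holds both reactions shown: taken from left to right as drawn, either one is a Curtius rearrangement.

The trifluoroacetyl member and the cyanomethyl member share one frame: the left-hand side is a single acyl azide, in which C6 carries two methyl groups and the carbonyl carbon C2, and C2 carries the azide chain N5, N7, N1. The right-hand side of each is two molecules: an isocyanate, with C6 on N5 and N5 on the carbonyl carbon C2, and dinitrogen, made of N7 and N1. The right-hand side has one new bond between atoms that were unconnected on the left: C6-N5 forms. Two bonds are gone: C6-C2 breaks, and N5-N7 breaks, which separates the dinitrogen from the isocyanate. C2-N5, drawn single on the left, rises to a double bond, and N7-N1, drawn double on the left, stands as a triple bond on the right. The one changed group is the third substituent on C6: trifluoroacetyl in the trifluoroacetyl member, cyanomethyl in the cyanomethyl member. On both sides of each reaction it sits directly on C6, an atom whose bonds change. The trifluoroacetyl member joins it to C6 through the group's carbonyl carbon, the cyanomethyl member through the group's methylene carbon.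

Two reaction energies within 1.0 kcal/mol of each other are too close to call; otherwise the more negative one is named as the lower; the structures of reactants and products were optimised once, at B3LYP-D3(BJ)/def2-SVP, and both levels use them; one definition serves both members: right-hand side less left-hand side, taken between the separate, relaxed molecules of the two sides; what is compared throughout is the electronic reaction energy in the gas phase. At B3LYP/def2-SVP the reaction energy of the trifluoroacetyl member is -47.9 kcal/mol and that of the cyanomethyl member -48.9 kcal/mol: a difference of 1.0 kcal/mol, too close to call. At B3LYP-D3(BJ)/def2-SVP the trifluoroacetyl member shows a reaction energy of -44.2 kcal/mol, the cyanomethyl member one of -45.4 kcal/mol: a difference of 1.2 kcal/mol, and the cyanomethyl member lies lower. Subtracting the trifluoroacetyl member's reaction energy from the cyanomethyl member's gives the energy of a formal exchange: the cyanomethyl member's reaction forwards, the trifluoroacetyl member's backwards. The shifts from B3LYP/def2-SVP to B3LYP-D3(BJ)/def2-SVP are +3.7 kcal/mol (the trifluoroacetyl member) and +3.5 kcal/mol (the cyanomethyl member); the difference was -1.0 kcal/mol and becomes -1.2 kcal/mol: a change of 0.2 kcal/mol. The count for this class covers 297 pairs built from 203 reactions: signs aside, the median is 3.1 kcal/mol for a reaction energy's shift and 0.3 kcal/mol for a difference's change, and 1.0 kcal/mol bounds the change in eight pairs out of ten; 145 pairs can be ranked at B3LYP/def2-SVP, and at B3LYP-D3(BJ)/def2-SVP the ranking is unchanged in 126, reversed in none and lost, as too close, in 19; this pair is one of the pairs counted for the class. On a further pair from this class, estimate the difference at B3LYP-D3(BJ)/def2-SVP by the one at B3LYP/def2-SVP; eight times out of ten the two lie within 1.0 kcal/mol; the ranking is kept in 126 of 145 ranked pairs; single reaction energies are shifted at least twice as much, 3.1 kcal/mol against 0.3 kcal/mol in the median; whether either level is right in itself, these counts do not say. The rule, applied to this pair, misses by 0.2 kcal/mol, within the 1.0 kcal/mol allowed; at B3LYP/def2-SVP no lower member can be named, while at B3LYP-D3(BJ)/def2-SVP the cyanomethyl member lies lower.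

How often such an estimate holds was counted on some computed cases of the class; for further cases it may hold less often.

B3LYP-D3(BJ)/def2-SVP puts the reaction energies too high: on the same geometries ωB97M-V/def2-TZVP gives -53.8 kcal/mol for the trifluoroacetyl member and -54.5 kcal/mol for the cyanomethyl member.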